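Both partners can be read directly off the drawing. In the alkyne `[CH:2]#[C:1]C(OC)OC`, the inner carbon of the triple bond, C1, carries one carbon substituent, and that carbon bears two methoxy groups and one hydrogen. The outer carbon, C2, carries only its own hydrogen. In the partner `C[S:8][OH:4]`, S8 bears a methyl group and is bonded to O4, and O4 carries H4, the one hydrogen on oxygen in this pair of molecules. The atoms with a role in the step are C1, C2, S8, O4 and H4, five in all.

The reaction as drawn is `COC(OC)[C:1]#[CH:2].C[S:8][OH:4]>>COC(OC)/[CH:1]=[CH:2]/[S@@:8](C)=[O:4]`. As drawn, from left to right, this step is a syn addition of a sulfenic acid to an alkyne over five centres, giving the vinyl sulfoxide.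

Comparing the two sides, C1-H4 and C2-S8 are new bonds, and O4-H4 breaks. Two bonds form and one breaks in the same step. H4 ends up on C1, the carbon next to the one with the two methoxy groups, and S8 ends up on C2, the carbon that was terminal in the alkyne. The methyl group and O4 both stay on S8. C1 and C2 are joined by a triple bond on the left of the drawing and by a double bond on the right, S8-O4 goes from a single to a double bond, and C2 keeps its hydrogen.

Energies and distances come from the calculation. Unless something else is named, an energy here is an electronic energy at B3LYP-D3(BJ)/def2-SVP in the gas phase and a barrier is counted from the complex of the two partners. The bond orders are of Wiberg's kind, in the IAO basis.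

Along the path the atoms to watch are H4, bonded to O4 on the left and to C1 on the right, and S8, which has C2 as a bonded neighbour on the right. The point at 2% of the stretch of the path in which the bonds change has an electronic energy at B3LYP-D3(BJ)/def2-SVP in the gas phase of 12.2 kcal/mol above the complex of the two partners, with 1.96 Å for C1-H4 (bond order 0.06), 2.77 Å for C2-S8 (0.10), 0.99 Å for O4-H4 (0.79).

Where does the transition state lie? The transition state is reached at 44% of the stretch of the path in which the bonds change.

How high does it stand? The calculation gives a barrier that comes to 19.6 kcal/mol above the complex of the two partners, in electronic energy at B3LYP-D3(BJ)/def2-SVP in the gas phase. Beside that stands a barrier that comes to 20.6 kcal/mol above the complex of the two partners, in electronic energy at ωB97M-V/def2-TZVP//B3LYP-D3(BJ)/def2-SVP in the gas phase.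

How far have the three bonds come at that point? At the transition state the three forming and breaking bonds stand, on average, at 38% of their change in bond order; under 40% counts as early and over 60% as late, so it is early; the per cent of the stretch measures something else, the place on the way. Along the path the bonds change in one stage.

Now turn again to H4, to S8 and to O4. The point at 50% of the stretch of the path in which the bonds change has an electronic energy at B3LYP-D3(BJ)/def2-SVP in the gas phase of 15.8 kcal/mol above the complex of the two partners, with 1.23 Å for C1-H4 (bond order 0.60), 2.28 Å for C2-S8 (0.56), 1.38 Å for O4-H4 (0.29).

At 50% of that stretch the path is not yet at its end: the energy there lies 31.2 kcal/mol above the minimum at the product end of the path. Overall the step has a reaction energy of -15.4 kcal/mol between the minima at the two ends of the path, in electronic energy at B3LYP-D3(BJ)/def2-SVP in the gas phase. A basis as small as def2-SVP describes oxidised sulfur poorly. On the same geometries the more reliable ωB97M-V/def2-TZVP gives this step a reaction energy of -25.3 kcal/mol.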